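Look at the two molecules as drawn before you think about any energy. In `N#C[C:3]#[N+:1][O-:9]` the carbon C3 bears a cyano group and is joined to N1, which has a positive formal charge, and N1 is joined to O9, which has a negative one. In `O=C[C:2](F)=[CH2:5]` the carbon C2 bears a fluorine and an aldehyde group, while C5 is a plain methylene end. What has to happen? C3-C2 forms and O9-C5 forms, and the product `N#C[C:3]1=[N:1][O:9][CH2:5][C@:2]1(F)C=O` is drawn with a ring of five atoms.

How high would you put the climb from the structures alone? The forecaster reasoned that the cyano group would tune the three-atom partner toward this alkene but that it would also stabilise that linear partner. It thought that the s-cis arrangement of the aldehyde would neither help nor hurt, so an ordinary barrier for this kind of ring closure was expected. For the reaction energy the forecaster argued that two pi bonds would be traded for two sigma bonds. It expected the lost conjugation with the aldehyde to take back only a small part of that release.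

Now you need a convention: what follows is electronic energy at ωB97M-V/def2-TZVP on geometries from B3LYP-D3(BJ)/def2-SVP in the gas phase wherever nothing else is named, with each barrier counted from the separated molecules. For the saddle point, the calculation gives a barrier in electronic energy above the separated molecules at ωB97M-V/def2-TZVP//B3LYP-D3(BJ)/def2-SVP in the gas phase that comes to 16.1 kcal/mol. On that height, the blind forecast of 12.5 kcal/mol for the barrier in electronic energy above the separated molecules at ωB97M-V/def2-TZVP//B3LYP-D3(BJ)/def2-SVP in the gas phase was 3.6 kcal/mol too low. The blind forecast of -42.0 kcal/mol for the reaction energy in electronic energy between the separate, relaxed molecules of the two sides at ωB97M-V/def2-TZVP//B3LYP-D3(BJ)/def2-SVP in the gas phase was 4.1 kcal/mol too high.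

Is that the only barrier you can quote? Walk through the kinds of energy. With the vibrations at rest included, going from electronic energy to electronic energy with zero-point energy at B3LYP-D3(BJ)/def2-SVP in the gas phase moves the barrier, counted from the separated molecules, by 0.0 kcal/mol, which counts as about the same. As for the enthalpy, going from electronic energy to enthalpy at B3LYP-D3(BJ)/def2-SVP in the gas phase moves the barrier, counted from the separated molecules, by 0.5 kcal/mol, which counts as about the same. Then comes the free energy, where you find a barrier in free energy (harmonic, 1 atm) above the separated molecules at ωB97M-V/def2-TZVP//B3LYP-D3(BJ)/def2-SVP in the gas phase that comes to 26.9 kcal/mol. With the soft vibrations handled the other way, the same saddle point has a barrier in free energy (low modes after Grimme, 1 atm) above the separated molecules at ωB97M-V/def2-TZVP//B3LYP-D3(BJ)/def2-SVP in the gas phase that comes to 27.4 kcal/mol. The standard state of a free energy for dissolved species is a fixed reference concentration of one mole per litre for each of them. Quoted that way, you get a barrier in free energy (harmonic, 1 M) above the separated molecules at ωB97M-V/def2-TZVP//B3LYP-D3(BJ)/def2-SVP in the gas phase that comes to 25.0 kcal/mol.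

What do other levels say on the same geometries? Side by side, keeping the structures of the saddle point and of the minima on both sides as B3LYP-D3(BJ)/def2-SVP gave them, the barrier in electronic energy above the separated molecules in the gas phase is 13.3 kcal/mol at B3LYP-D3(BJ)/def2-SVP, 10.9 kcal/mol at B3LYP-D3(BJ)/6-31G(d), 19.3 kcal/mol at M06-2X/def2-TZVP, 13.5 kcal/mol at PBE0-D3(BJ)/def2-SVP and 16.1 kcal/mol at ωB97M-V/def2-TZVP.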